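Take `COC(=O)[N-:4]/[N+:2](C)=[N:3]/C.CC(=O)O[CH:7]=[CH2:1]>>COC(=O)[N:4]1[N:2](C)[N:3](C)[CH2:1][C@@H:7]1OC(C)=O`: what has to happen to the bonds here, and how high is the barrier for it?

Let us begin with the bonds to be made and broken. Two bonds form, N3-C1 and N4-C7. Nothing breaks outright: N3-N2 drops to a single bond, C1-C7 drops to a single bond, and each of those atom pairs stays joined. All four changes belong to the same step.

Now read the partners one at a time. In `COC(=O)[N-:4]/[N+:2](C)=[N:3]/C` three nitrogens stand in a chain. N4, at one end, carries the methoxycarbonyl group and a formal negative charge. N2, in the middle, carries a methyl group and a formal positive charge, and it is double-bonded to N3, the other end, which carries a methyl group of its own. So the chain has two ends, N3 and N4, with N2 between them. In `CC(=O)O[CH:7]=[CH2:1]` the double bond runs between C7, which carries the acetoxy group through its oxygen, and C1, a methylene end.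

Now match the ends. N3 goes to the methylene end C1, and N4 goes to C7, the carbon with the acetoxy group. Each end of the chain takes one carbon of the double bond, so the chain closes around those two carbons. In `COC(=O)[N:4]1[C@@H:7](OC(C)=O)[CH2:1][N:3](C)[N:2]1C` the atoms N4, N2, N3, C1 and C7 make up a five-membered ring. The formal charges are gone there: each ring nitrogen is neutral and has three single bonds. The methoxycarbonyl group stays on N4, the methyl groups stay on N2 and N3, and the acetoxy group stays on C7, which now also holds N4. C1 ends as a ring methylene between N3 and C7.

The height of the barrier is a matter for the calculation, whose transition state for this step has the exo shape.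

Each number in a solvent rests on single points at the gas-phase geometries, in electronic energy at B3LYP-D3(BJ)/def2-SVP, and is set against the gas phase; the barrier is counted from the complex of the two partners; up to 0.5 kcal/mol counts as about the same. For the step as drawn, the calculation gives a barrier of 16.2 kcal/mol in the gas phase. For acetonitrile, the conductor-like model raises the barrier by 0.7 kcal/mol; SMD raises it by 0.5 kcal/mol: the second counts as about the same as in the gas phase. For toluene, the conductor-like model raises the barrier by 0.4 kcal/mol; SMD lowers it by 0.3 kcal/mol: both count as about the same as in the gas phase. In the conductor-like model the barrier comes out about the same in acetonitrile and in toluene: 0.3 kcal/mol apart.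

Charges are IAO charges. The labelled atoms are N2, N3 and N4 of the nitrogen chain and C1 and C7 of the double bond: N3-C1 and N4-C7 are the new bonds, N3-N2 drops to a single bond, and so does C1-C7. The labelled atoms bear 0.24 e less charge, whatever its sign, at the transition state than at the reactant end of the path. Take 100 steps computed alike whose labelled atoms bear over 0.10 e less charge, signs aside, at the transition state: acetonitrile in the conductor-like model lowers the barrier in 31 of them, leaves it about the same in 35 and raises it in 34; this step is among the 34 with the higher barrier; in SMD acetonitrile leaves this step's barrier about the same.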